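`CO[C:5]1=[CH:2][C@H:9](c2ccccc2)[S:3](=O)(=O)[CH2:6]1>>CO[C:5](/[CH:2]=[CH:9]/c1ccccc1)=[CH2:6].O=[S:3]=O` is the methoxy member, `COC[C:5]1=[CH:2][C@H:9](c2ccccc2)[S:3](=O)(=O)[CH2:6]1>>COC[C:5](/[CH:2]=[CH:9]/c1ccccc1)=[CH2:6].O=[S:3]=O` the methoxymethyl member.

Read from left to right, both reactions drawn here are of one class: each is a cheletropic loss of sulfur dioxide from a 3-sulfolene to a diene.

What stays the same in both: a five-membered ring of C5, C2, C9, S3 and C6, with a double bond between C5 and C2. S3 is the ring's sulfur and carries two doubly bonded oxygens. C6 is a ring methylene between S3 and C5. C9 is a stereocentre, holding one hydrogen and a phenyl ring. The bond changes are the same in both members, noted once here: C9-S3 breaks and C6-S3 breaks, and no bond forms between atoms that were apart. Along the carbon chain, C9-C2 rises to a double bond, C5-C6 rises to a double bond, and C2-C5 drops to a single bond.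

The one change is the group on C5. In the methoxy member, an oxygen sits directly on C5 and carries a methyl. In the methoxymethyl member, a methylene sits on C5, and that methylene carries the oxygen with its methyl. Note for later: C5 is neither end of a breaking bond; it is the ring carbon next to C6 and stands two bonds from S3.

Each member gives sulfur dioxide, made of S3 and its two oxygens, plus an open-chain diene with its carbons in the order C6, C5, C2, C9: a terminal methylene at C6, the member's group on C5, and the phenyl ring on C9, with a trans C2-C9 double bond as drawn.

No lower barrier is named where the two lie within 1.0 kcal/mol; all barriers here come from one level, B3LYP-D3(BJ)/def2-SVP, in the gas phase; each structure is optimised at B3LYP-D3(BJ)/def2-SVP, and the harmonic frequencies are computed on it at the same level; the two barriers have the same kind of zero: the reactant at its lowest located minimum; the free energies are for 298.15 K, each molecule taken as an ideal gas at 1 atm.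

The methoxy member comes to a barrier of 17.0 kcal/mol in electronic energy, the methoxymethyl member to one of 15.2 kcal/mol; the methoxymethyl member's is the lower by 1.8 kcal/mol.

In free energy, the methoxy member has a barrier of 14.6 kcal/mol and the methoxymethyl member one of 12.8 kcal/mol: the methoxymethyl member has the lower barrier, by 1.8 kcal/mol.

The methoxy member's barrier moves by -2.4 kcal/mol from electronic energy to free energy, the methoxymethyl member's by -2.4 kcal/mol; the gap, the methoxymethyl member's barrier less the methoxy member's, stays at -1.8 kcal/mol: unchanged to the tenth.

Across 438 counted pairs of 294 reactions in this class, by size, the median move is 2.5 kcal/mol for a barrier and 0.5 kcal/mol for a gap, and eight gaps of ten move by 1.2 kcal/mol or less; of the 266 pairs whose gap is called in electronic energy, the order in free energy is the same in 220, the reverse in none and too close to call in 46; this pair is one of those counted.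

Should a further pair of this class come up, take the gap in electronic energy as the estimate of the gap in free energy, usually to within 1.2 kcal/mol; against a gap's 0.5 kcal/mol, a barrier's own median move is 2.5 kcal/mol: twice as much or more; these numbers are on the change of the kind of energy alone, not on how true the harmonic treatment is.

Worked on this pair: a move of 0.0 kcal/mol, within the allowance of 1.2 kcal/mol; the order of the two holds, with the methoxymethyl member the lower in electronic energy as in free energy.

How often such an estimate holds was counted on some computed cases of the class; for further cases it may hold less often.

Outside that comparison, on the same geometries, the more reliable ωB97M-V/def2-TZVP gives electronic barriers of 29.9 kcal/mol for the methoxy member and 29.0 kcal/mol for the methoxymethyl member.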